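The groups at the reacting atoms can be read from the drawing `c1ccc([N-:4][N+:8]#[CH:6])cc1.N#CC[CH:7]=[CH2:1]>>N#CC[C@H:7]1[CH:6]=[N:8][N:4](c2ccccc2)[CH2:1]1`: a phenyl group sits on N4, one hydrogen on C6, one hydrogen and a cyanomethyl group on C7, and two hydrogens on C1. The step drawn here, read from left to right, is a 1,3-dipolar cycloaddition of a nitrile imine to an alkene. The left-hand reactant, `[CH:6]#[N+:8][N-:4]c1ccccc1`, is a three-atom chain in which N4 bears a formal negative charge, N8 a formal positive charge, and a triple bond joins N8 to C6. Its partner, `[CH2:1]=[CH:7]CC#N`, is a nitrile whose other end is the C7-C1 double bond, with C1 as the methylene end. The product, `N#CC[C@H:7]1[CH:6]=[N:8][N:4](c2ccccc2)[CH2:1]1`, is a single uncharged molecule: a ring of five atoms, C7, C6, N8, N4 and C1, in which the two nitrogens are neighbours. Two bonds form. C6-C7 is a new bond between the end carbon of the chain and the substituted alkene carbon, and N4-C1 is a new bond between the phenyl-bearing nitrogen and the methylene end. No atom is lost from either reactant, and no pair of bonded atoms comes apart. C7-C1 drops to a single bond. C6-N8, drawn as a triple bond on the left, is drawn as a double bond in the product, and the formal charges on N4 and N8 are gone. C7 becomes a stereocentre, with one configuration drawn. Each reaction energy is taken between the separate, relaxed molecules of the two sides; only the level of the energy changes: the geometries are those of B3LYP-D3(BJ)/def2-SVP; the comparison is of electronic energies in the gas phase. For this step the calculation gives a reaction energy of -64.0 kcal/mol at B3LYP-D3(BJ)/def2-SVP and of -68.1 kcal/mol at ωB97M-V/def2-TZVP: a shift of -4.1 kcal/mol. Over 323 counted steps of this class, the median shift is -5.1 kcal/mol and eight of ten fall between -6.4 kcal/mol and -2.9 kcal/mol; among those counted, this step lies inside that span. As to a further step of the class, the reaction energy at ωB97M-V/def2-TZVP is estimated as the one at B3LYP-D3(BJ)/def2-SVP less 5.1 kcal/mol, usually to within 2.2 kcal/mol (how far the span above reaches from its median); it is the shift's spread that the margin measures: how near either level comes to the true value is another matter. This step by the rule: -64.0 kcal/mol less 5.1 kcal/mol comes to -69.1 kcal/mol; the calculation at ωB97M-V/def2-TZVP has -68.1 kcal/mol, a gap of 1.0 kcal/mol, inside the margin.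

How often such an estimate holds was counted on some computed cases of the class; for further cases it may hold less often.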